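How high is the barrier of this step? Turn to the drawing and you find the answer's starting point.

`[Rh+2:2]<-1<-2<-3<-4([O:3]C(=[O:4])C)(<-[n:6]5ccccc5-c5[cH:5]c(nc(n5)NC)Oc5ccccc5)<-[c]5(C)[c-]4([c]3([c]2(C)[c]15C)C)C>>[Rh+2:2]1<-2<-3<-4<-5(<-[n:6]6ccccc6-c6[c:5]1c(nc(NC)n6)Oc1ccccc1)(<-[O:3]=C([OH:4])C)<-[c]1([c]5(C)[c]4([c-]3(C)[c]21C)C)C`

An arrow in the drawing marks a ligand atom that lends electrons to the metal, and neighbouring carbons with arrows are held side-on as one unit. In kind, the step is a metalation of an aromatic carbon by rhodium, with the proton passed to a bound carboxylate. As drawn, Rh2-C5 and H5-O4 form, and C5-H5 breaks. The source of both energies and geometries is a neural network potential, OrbMol v2. What sits on the metal? At the start Rh2 bears pentamethylcyclopentadienyl and acetate. N6 of the pyridine ring lends electrons to Rh2 as well. The drawing leaves it out, but at the start C5 is in contact with Rh2. The start is the form with one carboxylate arm free, and the cost of getting there from the chelate is not counted. The system carries one positive charge, with no counterion.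

A forecaster was given a note on the starting form, the drawing and the kind of step, and no number. It took the metal for a cationic, electron-poor centre and judged that the free oxygen O4 sat in position to take H5 in one concerted, cyclic move. It reasoned that much of the approach cost was already paid at the start, and that the amino and phenoxy donors made C5 the most electron-rich ring carbon of the pyrimidine, which suited attack by the electrophilic metal. Against this it set the phenoxy group pressing on the pentamethyl ring and the twist the ring needed to form the metallacycle, and it settled on a barrier of middling height. It then weighed a rhodium-oxygen bond and a carbon-hydrogen bond against a strong rhodium-aryl bond and an oxygen-hydrogen bond, with the neutral acid kept on the cation through O3, and it called the step about thermoneutral, perhaps a little downhill. At the saddle point it pictured a fairly central structure, advanced at the metal, with Rh2-C5 a little longer than the final bond and C5-H5 well stretched.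

Now you can hold that forecast against the calculation. OrbMol v2 aims to copy ωB97M-V/def2-TZVPD; a small network taught at this level on like steps corrected the electronic energies. Electronic energies include no zero-point energy, while a hydrogen moves in this step. The scale is gas-phase electronic energy, from the first minimum. The calculation returns a 4.0 kcal/mol barrier. The barrier comes from a single initial conformer. For the barrier the guess came to 13.0 kcal/mol, 9.0 kcal/mol too high. The step also has a barrier of 10.2 kcal/mol for the way back. Counted from the start, the final form is 6.2 kcal/mol lower. The guess of -1.5 kcal/mol for the end minus the start ended up 4.7 kcal/mol too high.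

What happens at the metal? Rh2-C5 passes from 2.36 Å through 2.14 Å at the transition state to 2.05 Å. On Rh2-C5 at the transition state the forecaster offered 2.20 Å, which is 0.06 Å too long. And the hydrogen? C5-H5 moves from 1.10 Å in the first minimum to 1.31 Å in the transition state. On C5-H5 in the transition state the forecaster said 1.33 Å, which is 0.02 Å too long. At the transition state H5-O4 is 1.31 Å, in the second minimum 0.99 Å. The angle C5-H5-O4 is 179° at the saddle point. What of the other atoms on the metal? Rh2-N6 passes from 2.12 Å in the first minimum to 2.11 Å at the saddle and to 2.11 Å in the second minimum, and Rh2-O3 is 2.06 Å in the first minimum, 2.10 Å at the transition state and 2.18 Å in the second minimum. The angle O3-Rh2-C5 is 96° in the transition structure, and the angle N6-Rh2-C5 passes from 77° at the transition state to 78° in the second minimum. Just this step of the cycle was computed.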